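`COc1ccc([C:5]#[N+:3][O-:9])cc1.O=C[C:6](Cl)=[CH2:2]`

The carbon C5 of the first reactant carries a benzene ring with a methoxy group para to it; next to C5 stand N3, formally positive, and the terminal O9, formally negative. In the second reactant, C6 carries a chlorine atom and a formyl group, while its double-bond neighbour C2 is a methylene end with neither. The reaction as drawn is `COc1ccc([C:5]#[N+:3][O-:9])cc1.O=C[C:6](Cl)=[CH2:2]>>COc1ccc([C:5]2=[N:3][O:9][CH2:2][C@:6]2(Cl)C=O)cc1`.

As drawn, from left to right, this step is a 1,3-dipolar cycloaddition of a nitrile oxide to an alkene.

Two bonds form, C5-C6 and O9-C2, and the product holds a ring of five atoms, with C6 still bearing the chlorine atom and the formyl group. C6-C2 drops to a single bond. C5-N3, drawn triple on the left, is drawn double on the right.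

The saddle point and the minima on both sides were optimised at B3LYP-D3(BJ)/def2-SVP; the other two levels discussed here are single points on those geometries. At the saddle point the reacting atoms form a ring of five atoms, and the structure is s-cis: the oxygen of the non-reacting carbonyl group on C6 lies on the same side of its bond to C6 as the double bond C6-C2.

What remains open is how the energy of this one saddle point depends on the level. How far does the barrier shift on leaving the level of the geometry, and in which direction? How high is the barrier at each of the three levels? And what do they give for the reaction energy?

What follows is electronic energy at B3LYP-D3(BJ)/def2-SVP in the gas phase, with each barrier counted from the separated molecules, wherever nothing else is named. Take the shifts in turn. For the first single-point level, from B3LYP-D3(BJ)/def2-SVP to M06-2X/6-311+G(d,p)//B3LYP-D3(BJ)/def2-SVP the barrier, counted from the separated molecules, rises by 4.1 kcal/mol; both barriers are in electronic energy in the gas phase. For the second, from B3LYP-D3(BJ)/def2-SVP to ωB97X-D/def2-TZVP//B3LYP-D3(BJ)/def2-SVP the barrier, counted from the separated molecules, rises by 7.3 kcal/mol; both barriers are in electronic energy in the gas phase.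

As for the barriers themselves, the barrier in electronic energy above the separated molecules in the gas phase, always with the saddle point and the minima on both sides as optimised at B3LYP-D3(BJ)/def2-SVP, comes to 6.5 kcal/mol at B3LYP-D3(BJ)/def2-SVP, 10.6 kcal/mol at M06-2X/6-311+G(d,p) and 13.8 kcal/mol at ωB97X-D/def2-TZVP.

Now the reaction energies, taken from the relaxed structures on each side of the step. The calculation gives a reaction energy of -39.2 kcal/mol between the separate, relaxed molecules of the two sides, in electronic energy at B3LYP-D3(BJ)/def2-SVP in the gas phase. Beside it stands a reaction energy of -43.6 kcal/mol between the separate, relaxed molecules of the two sides, in electronic energy at M06-2X/6-311+G(d,p)//B3LYP-D3(BJ)/def2-SVP in the gas phase. The third entry is a reaction energy of -39.0 kcal/mol between the separate, relaxed molecules of the two sides, in electronic energy at ωB97X-D/def2-TZVP//B3LYP-D3(BJ)/def2-SVP in the gas phase.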